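`CC(=O)c1ccc(-c2cn[c:1]([N:6]=[N+:7]=[N-:8])[n:3]c2)cc1`

One position varies here: the ring carbon of the pyrimidine that stands opposite C1. Twelve groups are tried on it: 4-acetylphenyl, phenyl, difluoromethyl, trifluoroacetyl, propanoyl, formyl, acetoxy, oxazol-2-yl, trifluoromethyl, acetyl(methyl)amino, 3-chlorophenyl and 2-furyl. The rest of the molecule is the same every time: an azide chain on C1, with C1 flanked by the two ring nitrogens, one of which is N3. All twelve carry the same labels on the reacting atoms, so writing one member out is enough for my purposes. Here is the 4-acetylphenyl member: `CC(=O)c1ccc(-c2cn[c:1]([N:6]=[N+:7]=[N-:8])[n:3]c2)cc1>>CC(=O)c1ccc(-c2cn[c:1]3[n:6][n:7][n:8][n:3]3c2)cc1`.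

Reading that drawing: the chain runs N6, N7, N8 and is tied to C1 through N6, which leaves N8 as its free end. N8 bonds to N3, the ring nitrogen next to C1. N3-N8 is the one bond that forms, and none breaks as drawn. Nothing enters and nothing leaves, so this is an isomerisation of a single molecule. The drawn product has a new five-membered ring, made of four nitrogens and one carbon, fused to the old six-membered ring.

Now the place of the varied group. It stands outside the new ring. The ring carbon bearing it is two bonds from N3 and three bonds from C1, and it has a hydrogen-bearing ring carbon on either side. Any effect of the group on the reacting atoms has to come through the ring.

Sorting the twelve by what joins them to that carbon gives five families. Three are joined by a carbonyl carbon: formyl, propanoyl and trifluoroacetyl, which differ in what stands on the far side of the carbonyl (a hydrogen, an ethyl group, a carbon with three fluorines). Two are joined by a carbon that bears fluorines: difluoromethyl and trifluoromethyl. Three are six-membered carbon rings: phenyl itself, 3-chlorophenyl with its chlorine at the meta position, and 4-acetylphenyl, whose carbonyl lies out on the para position of the second ring. Two are five-membered rings with oxygen in them, joined through the ring carbon next to that oxygen: 2-furyl and oxazol-2-yl, the second with a ring nitrogen as well. The last two are joined by a heteroatom, acetoxy through oxygen and acetyl(methyl)amino through nitrogen, and both have an acetyl group one atom out from that link.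

Questions for the numbers. How high is the barrier to closure? Do members of one family stand next to each other? Which other quantity changes from member to member along with the barrier?

The convention for everything below: barriers are counted from the reactant at its lowest located minimum; unless something else is named they are given in electronic energy, in the gas phase, at ωB97M-V/def2-TZVP//B3LYP-D3(BJ)/def2-SVP. I start with the member drawn above and its plain relative: the barrier in electronic energy above the reactant at its lowest located minimum at ωB97M-V/def2-TZVP//B3LYP-D3(BJ)/def2-SVP in the gas phase for the 4-acetylphenyl member, 24.1 kcal/mol, and that for the phenyl member, 24.0 kcal/mol, are about the same. Next, a carbon with fluorines goes beside a carbonyl with fluorines beyond it: the barrier in electronic energy above the reactant at its lowest located minimum at ωB97M-V/def2-TZVP//B3LYP-D3(BJ)/def2-SVP in the gas phase for the difluoromethyl member, 24.3 kcal/mol, and that for the trifluoroacetyl member, 24.5 kcal/mol, are about the same. The two remaining carbonyl groups make a pair of their own: the barrier in electronic energy above the reactant at its lowest located minimum at ωB97M-V/def2-TZVP//B3LYP-D3(BJ)/def2-SVP in the gas phase for the propanoyl member, 25.1 kcal/mol, and that for the formyl member, 24.3 kcal/mol, are about the same. Then I cross families, with the oxygen-linked group against a five-membered ring: the barrier in electronic energy above the reactant at its lowest located minimum at ωB97M-V/def2-TZVP//B3LYP-D3(BJ)/def2-SVP in the gas phase for the acetoxy member, 23.9 kcal/mol, and that for the oxazol-2-yl member, 24.2 kcal/mol, are about the same. The second fluorinated carbon goes against the nitrogen-linked group: the barrier in electronic energy above the reactant at its lowest located minimum at ωB97M-V/def2-TZVP//B3LYP-D3(BJ)/def2-SVP in the gas phase for the trifluoromethyl member, 24.4 kcal/mol, and that for the acetyl(methyl)amino member, 24.1 kcal/mol, are about the same. That leaves a chlorinated six-membered ring and the furan ring: the barrier in electronic energy above the reactant at its lowest located minimum at ωB97M-V/def2-TZVP//B3LYP-D3(BJ)/def2-SVP in the gas phase for the 3-chlorophenyl member, 24.2 kcal/mol, and that for the 2-furyl member, 23.9 kcal/mol, are about the same. For later use I note a range of 1.2 kcal/mol between the lowest and the highest value of the barrier in electronic energy above the reactant at its lowest located minimum at ωB97M-V/def2-TZVP//B3LYP-D3(BJ)/def2-SVP in the gas phase in the series.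

Next quantity: the energy of the closure itself, product against reactant. How does it look family by family? Among the carbonyl-linked groups the calculation has a reaction energy for the formyl member of 2.4 kcal/mol in electronic energy between the separate, relaxed molecules of the two sides at ωB97M-V/def2-TZVP//B3LYP-D3(BJ)/def2-SVP in the gas phase, a reaction energy for the propanoyl member of 1.7 kcal/mol in electronic energy between the separate, relaxed molecules of the two sides at ωB97M-V/def2-TZVP//B3LYP-D3(BJ)/def2-SVP in the gas phase and a reaction energy for the trifluoroacetyl member of 3.3 kcal/mol in electronic energy between the separate, relaxed molecules of the two sides at ωB97M-V/def2-TZVP//B3LYP-D3(BJ)/def2-SVP in the gas phase. The two fluorinated carbons come with a reaction energy for the difluoromethyl member of 1.7 kcal/mol in electronic energy between the separate, relaxed molecules of the two sides at ωB97M-V/def2-TZVP//B3LYP-D3(BJ)/def2-SVP in the gas phase and a reaction energy for the trifluoromethyl member of 2.5 kcal/mol in electronic energy between the separate, relaxed molecules of the two sides at ωB97M-V/def2-TZVP//B3LYP-D3(BJ)/def2-SVP in the gas phase. The six-membered rings stand at a reaction energy for the phenyl member of 0.7 kcal/mol in electronic energy between the separate, relaxed molecules of the two sides at ωB97M-V/def2-TZVP//B3LYP-D3(BJ)/def2-SVP in the gas phase, a reaction energy for the 4-acetylphenyl member of 1.2 kcal/mol in electronic energy between the separate, relaxed molecules of the two sides at ωB97M-V/def2-TZVP//B3LYP-D3(BJ)/def2-SVP in the gas phase and a reaction energy for the 3-chlorophenyl member of 1.2 kcal/mol in electronic energy between the separate, relaxed molecules of the two sides at ωB97M-V/def2-TZVP//B3LYP-D3(BJ)/def2-SVP in the gas phase. For the five-membered rings I write down a reaction energy for the 2-furyl member of 0.6 kcal/mol in electronic energy between the separate, relaxed molecules of the two sides at ωB97M-V/def2-TZVP//B3LYP-D3(BJ)/def2-SVP in the gas phase and a reaction energy for the oxazol-2-yl member of 1.5 kcal/mol in electronic energy between the separate, relaxed molecules of the two sides at ωB97M-V/def2-TZVP//B3LYP-D3(BJ)/def2-SVP in the gas phase. The two groups joined by a heteroatom bring a reaction energy for the acetoxy member of 0.4 kcal/mol in electronic energy between the separate, relaxed molecules of the two sides at ωB97M-V/def2-TZVP//B3LYP-D3(BJ)/def2-SVP in the gas phase and a reaction energy for the acetyl(methyl)amino member of 1.0 kcal/mol in electronic energy between the separate, relaxed molecules of the two sides at ωB97M-V/def2-TZVP//B3LYP-D3(BJ)/def2-SVP in the gas phase.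

Last quantity: bonding at the saddle point. By bond order is meant the Wiberg bond order in the IAO basis, at B3LYP-D3(BJ)/def2-SVP. Besides the new bond, C1-N6 gains double-bond character as drawn. How far has N3-N8 come at the transition state? For the plain phenyl case, N3-N8 has covered 39% of the way to its product bond order at the transition state of the phenyl member. Turning to the family with fluorines on the joining carbon, N3-N8 has covered 40% of the way to its product bond order at the transition state of the trifluoromethyl member. And for the carbonyl with fluorines beyond it, N3-N8 has covered 40% of the way to its product bond order at the transition state of the trifluoroacetyl member. Along the path, the transition state of the trifluoromethyl member is early, and the transition state of the trifluoroacetyl member is central.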